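The starting material is a saturated bicyclic ether: a five-membered ring holding one oxygen, joined along one carbon-carbon edge to a cyclopropane. `C1[C@H]2C[O:8][CH2:7][C@@H]12>>C1[C@H]2C[O+:8]=[C-:7][C@@H]12.[H][H]` As drawn, one of the two methylene groups next to the ring oxygen gives up both of its hydrogens as a molecule of dihydrogen, and the carbon is left bare beside the oxygen. C7-H7a breaks, C7-H7b breaks, and H7a-H7b forms. For the carbene and the dihydrogen, at the product end of the path the product molecules lie side by side in one complex.

Atom by atom, the IAO charge, at B3LYP-D3(BJ)/def2-SVP, in e at the reactant end of the path, then at the transition state, then at the product end: O8 -0.40, -0.28, -0.23; C7 -0.04, 0.00, -0.01; H7a 0.13, 0.15, 0.01; H7b 0.11, -0.11, -0.02.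

H7b is one of the two hydrogens on the methylene carbon that sits between the ring oxygen and a cyclopropane carbon, and among the named atoms H7b has become more negative by 0.22 e on the way to the transition state, more than any other. O8 is the ether oxygen, bonded to that same methylene carbon on one side and to the other methylene group of the ring on the other, and among the named atoms O8 has become more positive by 0.12 e on the way to the transition state, more than any other.

Again reactant end, transition state, product end of the path: the Wiberg orders (IAO basis, at B3LYP-D3(BJ)/def2-SVP) of the bonds that change: H7a-H7b 0.00, 0.37, 0.98; C7-H7a 0.94, 0.58, 0.02; C7-H7b 0.94, 0.46, 0.02; O8-C7 0.97, 1.25, 1.48.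

A synchronicity of 1 would mean that the bonds that form or break (H7a-H7b, C7-H7a and C7-H7b) have all gone through the same share of their change in bond order at the transition state; it is 0.90, and the bonds that only change their order are not counted in it. The transition state has a single imaginary frequency of 976i cm-1; of the stretching of the three forming and breaking bonds in that mode H7a-H7b makes up the largest share, 42%. H7b ends two of the changing bonds, one to its carbon and one to the other hydrogen. The Wiberg orders of an atom's own changing bonds, summed at the reactant end of the path, then at the transition state, then at the product end: H7b (H7a-H7b and C7-H7b): 0.94, 0.83, 1.00, with its lowest value at the transition state. For the departure of dihydrogen from the methylene carbon C7 the calculation gives a barrier of 88.3 kcal/mol in electronic energy above the minimum at the reactant end of the path at ωB97M-V/def2-TZVP//B3LYP-D3(BJ)/def2-SVP in the gas phase.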